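`CC(=O)C[CH2:2][c:5]1[n:6][o:3][c:8](=O)[o:1]1>>CC(=O)C[CH2:2][N:6]=[C:5]=[O:1].O=[C:8]=[O:3]`

`CC(C)CC[CH2:2][c:5]1[n:6][o:3][c:8](=O)[o:1]1>>CC(C)CC[CH2:2][N:6]=[C:5]=[O:1].O=[C:8]=[O:3]`

Read from left to right, both reactions drawn here are of one class: each is a loss of carbon dioxide from a dioxazolone to an isocyanate (the Lossen type).

Both reactions start from the same five-membered dioxazolone ring, carried at the end of a carbon chain. Walk round that ring in either member: C5 holds the chain through its methylene carbon C2 and is bonded to N6 and O1; N6 is bonded to O3; O3 and O1 are both bonded to C8, which also carries the ring's carbonyl oxygen. The bond changes are drawn alike in the acetyl member and the isobutyl member. C2-N6 forms, and it is the one new bond. C2-C5, N6-O3 and C8-O1 break. C5-O1 rises to a double bond, and so does O3-C8. The one group that is changed stands on the chain. Next to C2 along the chain is an unlabelled methylene carbon. In the acetyl member that carbon carries an acetyl group, and in the isobutyl member it carries an isobutyl group. That carbon stands between the group and C2, so the group sits on no atom that changes its bonds and next to none. Each member gives two products: an isocyanate, in which N6 is double-bonded to C5 and C5 to O1, and a molecule of carbon dioxide, built from C8, O3 and the carbonyl oxygen.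

All barriers here come from one level, B3LYP-D3(BJ)/def2-SVP, in the gas phase; a gap is called only where it is larger than 1.0 kcal/mol; the zero of both barriers is the reactant at its lowest located minimum; each structure is optimised at B3LYP-D3(BJ)/def2-SVP, and the harmonic frequencies are computed on it at the same level; to get the zero-point-corrected energy, the harmonic vibrations' zero-point energy is added to the electronic energy.

In electronic energy the barrier is 39.7 kcal/mol for the acetyl member and 38.3 kcal/mol for the isobutyl member; the isobutyl member's is the lower by 1.4 kcal/mol.

In the zero-point-corrected energy, the acetyl member has a barrier of 36.2 kcal/mol and the isobutyl member one of 35.1 kcal/mol; the gap is 1.1 kcal/mol, and the lower barrier is the isobutyl member's.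

The acetyl member's barrier moves by -3.5 kcal/mol from electronic energy to the zero-point-corrected energy, the isobutyl member's by -3.2 kcal/mol; the gap, the isobutyl member's barrier less the acetyl member's, goes from -1.4 kcal/mol to -1.1 kcal/mol: a move of 0.3 kcal/mol.

For the 269 pairs counted in this class, which 190 reactions make up, by size, the median move is 3.2 kcal/mol for a barrier and 0.1 kcal/mol for a gap, and eight gaps of ten move by 0.1 kcal/mol or less; of the 63 pairs whose gap is called in electronic energy, the order is kept in the zero-point-corrected energy by 55, turned round by none and too close to call for 8; this pair is one of those counted.

For a further pair of this class, the gap in the zero-point-corrected energy is estimated as the gap in electronic energy, plus or minus 0.1 kcal/mol in eight cases of ten; against a gap's 0.1 kcal/mol, a barrier's own median move is 3.2 kcal/mol: twice as much or more; these numbers are on the change of the kind of energy alone, not on how true the harmonic treatment is.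

The gap of this pair moves by 0.3 kcal/mol, which lies beyond the 0.1 kcal/mol of eight in ten; the pair's order holds: the isobutyl member has the lower barrier in electronic energy and in the zero-point-corrected energy.

How often such an estimate holds was counted on some computed cases of the class; for further cases it may hold less often.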